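`CC(C)(C)[C@@H:6]1[CH2:9][C:2](=O)[CH2:8]1`

C6 of the four-membered ring carries a tert-butyl group and one hydrogen, C2 is the carbonyl carbon, and C8 and C9 are the two methylene carbons between them. The reaction as drawn is `CC(C)(C)[C@@H:6]1[CH2:9][C:2](=O)[CH2:8]1>>CC(C)(C)[CH:6]=[CH2:8].O=[C:2]=[CH2:9]`. As drawn, from left to right, this step is a [2+2] cycloreversion of a cyclobutanone to a ketene and an alkene. On the left stands one molecule, the cyclobutanone `CC(C)(C)[CH:6]1[CH2:9][C:2](=O)[CH2:8]1`. On the right stand two: the terminal alkene `[CH2:8]=[CH:6]C(C)(C)C` and the ketene `[CH2:9]=[C:2]=O`. Two ring bonds break, C9-C6 and C8-C2, and these two share no atom. The ring divides into two carbon pairs, C6 with C8 and C2 with C9. C6-C8 rises to a double bond, the alkene's, where C6 is the substituted end and C8 the methylene end. C9-C2 rises to a double bond, the ketene's carbon-carbon bond, where C9 is the methylene end and C2 the central carbon, now doubly bonded on both sides. Both reaction energies are differences between the separate, relaxed molecules of the two sides, product side less reactant side; geometries, harmonic frequencies and energies are all computed at B3LYP-D3(BJ)/def2-SVP in the gas phase; the class is one in which one molecule becomes two. This step's reaction energy is 27.0 kcal/mol in electronic energy and 22.4 kcal/mol with zero-point energy: a correction of -4.6 kcal/mol. Every vibration keeps some energy even at absolute zero, its zero-point energy; one molecule ends as two, so some vibrations have turned into free motion, and the product side holds less zero-point energy. Over 8,144 computed steps of every class in which one molecule becomes two (up to 24 non-hydrogen atoms), around a median of -3.8 kcal/mol, four in five of the corrections lie from -5.0 kcal/mol to -2.4 kcal/mol; for a step whose class is not counted, that gives: electronic reaction energy less 3.8 kcal/mol, margin 1.4 kcal/mol. Narrowed to this class (53 counted steps) the median correction is -4.6 kcal/mol and four in five fall between -5.0 kcal/mol and -4.4 kcal/mol; this step lies inside that range. The reaction energy with zero-point energy of a further step of this class is estimated by its electronic reaction energy less 4.6 kcal/mol, the margin being 0.4 kcal/mol, that range's farthest reach from its median; a margin here is on the correction alone, not on the reaction energy's own accuracy. For this step the count of molecules alone leads to 23.2 kcal/mol, the calculation to 22.4 kcal/mol: a gap of 0.8 kcal/mol, inside the count's margin of 1.4 kcal/mol. The class's rule on this step: 27.0 kcal/mol less 4.6 kcal/mol gives 22.4 kcal/mol, which is the computed value to the tenth; on this step the class's rule is the closer of the two.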